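The forecaster saw the structures, the bonds that change, the level, the medium and the question asked. It saw no number of the calculation. The step as drawn is `O=C[C:3]([CH:8]=[CH2:2])=[CH2:7].FC(F)[CH:9]=[O:1]>>O=C[C:3]1=[CH:8][CH2:2][C@@H:9](C(F)F)[O:1][CH2:7]1`. The step drawn here, read from left to right, is a hetero-Diels-Alder reaction of a diene with a heterodienophile. Partner A is `[CH2:2]=[CH:8][C:3](=[CH2:7])C=O`, which bears C2, C3, C7 and C8, and partner B is `[O:1]=[CH:9]C(F)F`, which bears O1 and C9.

C3 carries the formyl group and stands between C8 and C7. C2 and C7 are the two methylene ends of the diene. C9 is the aldehyde carbon, which bears the difluoromethyl group and is double-bonded to O1. Two bonds form, C2-C9 and C7-O1, and the product is a ring of six atoms: O1, C7, C3, C8, C2 and C9. In the drawing C2-C8 and C3-C7 each drop to a single bond, C8-C3 rises to a double bond, and C9-O1 drops to a single bond.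

The forecaster reasoned that both partners are electron-poor and that the formyl group pulls density out of the diene. It reasoned that the difluoromethyl group makes C9 strongly electrophilic. A pair so mismatched should face a barrier somewhat above that of a matched pair. The forecaster thought that the strong polarisation of the carbonyl group would keep the barrier from being prohibitive. For the geometry, the forecaster expected a marked imbalance between the two new bonds. It reasoned that the nucleophilic end of the diene is C2, remote from the formyl group. C2 should attack the electrophilic C9 first, and the forecaster expected a short C2-C9 contact at the saddle point. The forecaster judged C7 to be electron-poor itself, because it is adjacent to the formyl-bearing atom. The C7-O1 contact should therefore stay distinctly longer. The forecaster also judged the step to be quite exothermic. Such a step should have a saddle point that looks like the reactants, with the carbonyl group only slightly pyramidalised. The forecaster concluded that the transition state would be early.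

The calculation can now speak, beginning with the energy of the whole step and the height of the climb. The setting, unless another is named: electronic energy, PBE0-D3(BJ)/def2-TZVP//B3LYP-D3(BJ)/def2-SVP, the gas phase, with a barrier measured from the separated molecules. For the step from end to end the calculation arrives at a reaction energy of -41.3 kcal/mol between the separate, relaxed molecules of the two sides, in electronic energy at PBE0-D3(BJ)/def2-TZVP//B3LYP-D3(BJ)/def2-SVP in the gas phase. How much does a surrounding continuum move the height? The barrier, counted from the separated molecules, moves by 0.2 kcal/mol on the way from the gas phase into the SMD (solvation model based on density) continuum model of acetonitrile, at B3LYP-D3(BJ)/def2-SVP, in electronic energy: the two values count as about the same. Next to this stands a second case: the barrier, counted from the separated molecules, moves by 0.2 kcal/mol on the way from the gas phase into the SMD (solvation model based on density) continuum model of toluene, at B3LYP-D3(BJ)/def2-SVP, in electronic energy: the two values count as about the same. Now the choice of functional and basis set: the barrier in electronic energy above the separated molecules in the gas phase, always with the saddle point and the minima on both sides as optimised at B3LYP-D3(BJ)/def2-SVP, comes to 10.4 kcal/mol at B3LYP-D3(BJ)/def2-SVP, 15.0 kcal/mol at B3LYP-D3(BJ)/def2-TZVP, 8.5 kcal/mol at PBE0-D3(BJ)/def2-SVP, 14.3 kcal/mol at ωB97X-D/def2-SVP and 12.0 kcal/mol at PBE0-D3(BJ)/def2-TZVP. Concerning the height of the climb, the blind forecast of 19.5 kcal/mol for the barrier in electronic energy above the separated molecules at PBE0-D3(BJ)/def2-TZVP//B3LYP-D3(BJ)/def2-SVP in the gas phase was 7.5 kcal/mol too high.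

What does it cost to bring the partners into their shapes at the saddle point? The electronic distortion energy of partner A at B3LYP-D3(BJ)/def2-SVP in the gas phase, 19.9 kcal/mol, is larger than that of partner B, 13.0 kcal/mol. Against this cost stands an electronic interaction energy of -22.4 kcal/mol between the two distorted partners at the transition state at B3LYP-D3(BJ)/def2-SVP in the gas phase. Which pair of frontier orbitals lies closer? The gap from the HOMO of partner A to the LUMO of partner B at B3LYP-D3(BJ)/def2-SVP, 5.1 eV, is smaller than the gap from the HOMO of partner B to the LUMO of partner A at B3LYP-D3(BJ)/def2-SVP, 5.7 eV.

The geometry of the saddle point comes next. The optimised structure has C2-C9 measuring 2.13 Å at the transition state. The forecast of 2.03 Å for C2-C9 was 0.10 Å too short, which counts as a hit. The second new bond shows C7-O1 measuring 2.01 Å. As for this carbon-oxygen contact, the forecast of 2.45 Å for C7-O1 was 0.44 Å too long. The finished ring has C2-C9 measuring 1.55 Å at the product end of the path and C7-O1 measuring 1.42 Å.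

How far have the bonds come on the way to that ring? By bond order is meant the Wiberg bond order in the IAO basis, by charge the IAO charge, at B3LYP-D3(BJ)/def2-SVP. The path runs in one stage, and along the path C2-C9 and C7-O1 change together. Within partner A the saddle point carries C8-C3 with a bond order of 1.32 at the transition state, C2-C8 with a bond order of 1.49 and C3-C7 with a bond order of 1.42. The carbonyl group of partner B has C9-O1 with a bond order of 1.48. The new bonds themselves stand as follows in the path: C2-C9 has made 41% of its change in bond order, and C7-O1 has made 37% of its change in bond order. On average the two forming bonds stand at 39% of their change in bond order. The blind forecast that the transition state would be early holds: the saddle point is early.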